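Here is your molecule for today: `C=C(C)/N=[CH:1]/[OH:9]`. Before anyone computes anything, read what is drawn. What sits on C1? A hydrogen, H1, a hydroxyl group, and a double bond to the nitrogen. The hydroxyl group consists of O9 and its hydrogen, H9, so H1 and H9 sit on neighbouring atoms. What sits on the nitrogen? An isopropenyl group: a carbon that carries a methyl group and a methylene end. So you have two double bonds, one on each side of the nitrogen.

What can such a molecule do? Two channels come out of this one structure, and you should write each one down. Channel 2 is drawn as `C=C(C)/N=[CH:1]/[OH:9]>>C=C(C)N=[C:1]=[O:9].[H][H]`. Read the bonds: H9-H1 forms, C1-H1 and O9-H9 break, and C1-O9 rises to a double bond. One new bond, two broken, and on the product side two separate molecules, an isocyanate and a hydrogen molecule.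

Channel 1 is drawn as `C[C:10](/[N:6]=[CH:1]/O)=[CH2:8]>>C[C:10]1=[N:6][CH:1](O)[CH2:8]1`, and here the labels on the heavy atoms matter. C1-C8 forms, C10-C8 drops to a single bond, C10-N6 rises to a double bond, and C1-N6 drops to a single bond. Nothing breaks outright, and no bond to hydrogen stands among these four. In the product C1, N6, C10 and C8 make a ring of four atoms, with the hydroxyl group on C1 and the methyl group on C10.

What would you expect from these drawings alone? The forecaster reasoned that a closure to a four-membered ring would be uphill in energy. The forecaster judged that this closure would be orbitally allowed. The forecaster argued that the loss of a hydrogen molecule would be very costly, because the two hydrogens would have to approach each other while both of their bonds stretch. The forecaster expected that channel 1 would have the lower barrier, and it guessed a size for the gap between the two.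

The energies are the RGD1 data set's own, at B3LYP-D3/TZVP; the set assigned each saddle point to its reaction with a trained classifier and reports no path followed from any of them at a DFT level; bond orders and charges are ours, at B3LYP-D3(BJ)/def2-SVP on the data set's geometries. Unless something else is named, an energy here is an electronic energy at B3LYP-D3/TZVP in the gas phase, and a barrier is counted from the reactant as the data set optimised it on its own. On the two barriers: the blind forecast that channel 1 would have the lower barrier holds: the barrier in electronic energy at B3LYP-D3/TZVP in the gas phase (above the reactant as the data set optimised it on its own) on channel 2, 75.9 kcal/mol, is higher than that on channel 1, 32.9 kcal/mol. The blind forecast of 30.0 kcal/mol for the gap by which channel 1 would lie below the other, both barriers taken in electronic energy at B3LYP-D3/TZVP in the gas phase (above the reactant as the data set optimised it on its own), came out 13.0 kcal/mol too small.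

What do the two saddle points look like? Take channel 2 first, with its ring of four atoms, C1, H1, H9 and O9. The calculation has 1.05 Å for H9-H1 and 1.52 Å for C1-H1 and 1.29 Å for O9-H9 at the transition state of channel 2. Now channel 1, whose ring of four atoms holds C1, N6, C10 and C8. The new bond is the one to look at here, and the optimised structure has C1-C8 measuring 2.06 Å at the transition state of channel 1.

Put the two channels next to each other: channel 1 has the lower barrier of the two channels told here, and the barrier in electronic energy at B3LYP-D3/TZVP in the gas phase (above the reactant as the data set optimised it on its own) of channel 2 lies 43.0 kcal/mol above that of channel 1.

What sets the saddle points apart? You want to know how far each changing bond has come in the one picture you have, and for that you need a measure: charges are IAO charges and bond orders are Wiberg bond orders in the IAO basis, at B3LYP-D3(BJ)/def2-SVP on the data set's geometries. Go back to channel 2, with its three changing bonds to hydrogen. O9-H9 and C1-H1 are about equally far along at the transition state of channel 2, and at the transition state of channel 2, C1-H1 is further along than H9-H1.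

And where does each saddle point stand between its reactant and its product? The transition state is central in both channels.

Last, compare the two product sides with the reactant. The reaction energy in electronic energy at B3LYP-D3/TZVP in the gas phase (between the molecules of the two sides, each as the data set optimised it on its own) on channel 1, 10.9 kcal/mol, is higher than that on channel 2, 5.0 kcal/mol.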